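`N[CH:7]1[NH:6][C:5](=O)[CH2:8]1`

Four atoms make up the ring in which every bond of this step changes: C5, N6, C7 and C8. In the reactant `N[CH:7]1[NH:6][C:5](=O)[CH2:8]1` they are the four-membered ring itself. C5 is the carbonyl carbon, N6 the ring nitrogen next to it, C7 the carbon that bears the amino group, and C8 the methylene carbon. The ring comes apart into two pieces, `N[CH:7]=[CH2:8]` and `O=[C:5]=[NH:6]`. To get there, C8-C5 breaks and C7-N6 breaks. Of the two ring bonds that stay, C7-C8 rises to a double bond in the enamine fragment, and N6-C5 rises to a double bond in the other fragment. At the saddle point the reacting atoms again form a ring of four atoms.

As a bench chemist I want one thing from such a result: how high is the climb out of the reactant, and how much does that figure move when the level of theory is changed? The saddle point and the minima on both sides were optimised once, at B3LYP-D3(BJ)/def2-SVP, and each other level is a single point on those structures. A word on bookkeeping comes before any energy: barriers are counted from the minimum at the reactant end of the path; unless something else is named they are given in electronic energy, in the gas phase, at B3LYP-D3(BJ)/def2-SVP.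

For the geometry's own level the calculation gives a 30.4 kcal/mol barrier in electronic energy above the minimum at the reactant end of the path at B3LYP-D3(BJ)/def2-SVP in the gas phase. The products come out with an 8.8 kcal/mol reaction energy in electronic energy between the minima at the two ends of the path at B3LYP-D3(BJ)/def2-SVP in the gas phase.

What happens when the dispersion term is left out? The calculation then gives a 30.7 kcal/mol barrier in electronic energy above the minimum at the reactant end of the path at B3LYP/def2-SVP//B3LYP-D3(BJ)/def2-SVP in the gas phase. Put as a shift, at B3LYP-D3(BJ)/def2-SVP, in electronic energy, the D3(BJ) dispersion term moves the barrier, counted from the minimum at the reactant end of the path, by 0.3 kcal/mol, which counts as about the same. For the ring opening as a whole this level gives a 7.3 kcal/mol reaction energy in electronic energy between the minima at the two ends of the path at B3LYP/def2-SVP//B3LYP-D3(BJ)/def2-SVP in the gas phase.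

What does the remaining level give? The calculation finds a 32.1 kcal/mol barrier in electronic energy above the minimum at the reactant end of the path at M06-2X/def2-TZVP//B3LYP-D3(BJ)/def2-SVP in the gas phase, and for the products an 8.5 kcal/mol reaction energy in electronic energy between the minima at the two ends of the path at M06-2X/def2-TZVP//B3LYP-D3(BJ)/def2-SVP in the gas phase. Against the geometry's own level, going from B3LYP-D3(BJ)/def2-SVP to M06-2X/def2-TZVP//B3LYP-D3(BJ)/def2-SVP, in electronic energy in the gas phase, raises the barrier, counted from the minimum at the reactant end of the path, by 1.7 kcal/mol.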